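`NC(=O)[CH2:11]/[CH:1]=[CH:7]\[CH:5]=[CH:4]/[CH:2]=[CH2:8]>>NC(=O)/[CH:11]=[CH:1]/[CH:7]=[CH:5]\[CH:4]=[CH:2]/[CH3:8]`

`F[CH2:11]/[CH:1]=[CH:7]\[CH:5]=[CH:4]/[CH:2]=[CH2:8]>>F/[CH:11]=[CH:1]/[CH:7]=[CH:5]\[CH:4]=[CH:2]/[CH3:8]`

Each of the two reactions drawn here, read from left to right, is a [1,7]-sigmatropic hydrogen shift.

The single change between the two structures is the group on C11: a carbamoyl group in the carbamoyl member, a fluorine atom in the fluoro member. The rest of the drawing is the same in both. Each molecule is an open chain of seven carbon atoms, running C11, C1, C7, C5, C4, C2, C8. C11 is a saturated carbon that carries the group and H11. Three double bonds, C1-C7, C5-C4 and C2-C8, alternate with single bonds along the remaining chain, and C8 is a methylene end. In both reactions H11 passes from C11 to C8, from one end of the chain to the other: the H11-C11 bond breaks and the H11-C8 bond forms. C11-C1, C7-C5 and C4-C2 each rise to a double bond, while C1-C7, C5-C4 and C2-C8 each drop to a single bond. The changed group thus sits directly on a reacting atom, the carbon that gives up H11, and its own bond to C11 is drawn intact on both sides. The products carry a methyl end at C8, and the group stands on C11 as a substituent of the double bond C11-C1.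

Electronic energy and the gas phase apply to every barrier here; the two barriers have the same kind of zero: the reactant at its lowest located minimum; each structure is the one optimised at B3LYP-D3(BJ)/def2-SVP, whatever the level of its energy; a gap is called only where it is larger than 1.0 kcal/mol. At B3LYP-D3(BJ)/def2-SVP the barrier is 18.9 kcal/mol for the carbamoyl member and 20.3 kcal/mol for the fluoro member: the two lie 1.4 kcal/mol apart, and the carbamoyl member has the lower barrier. At B3LYP-D3(BJ)/def2-TZVP one finds a barrier of 21.4 kcal/mol for the carbamoyl member and of 22.2 kcal/mol for the fluoro member; the gap, 0.8 kcal/mol, is too close to call. Between B3LYP-D3(BJ)/def2-SVP and B3LYP-D3(BJ)/def2-TZVP the two barriers move by +2.5 kcal/mol (the carbamoyl member) and +1.9 kcal/mol (the fluoro member); the gap, the fluoro member's barrier less the carbamoyl member's, goes from +1.4 kcal/mol to +0.8 kcal/mol: a move of 0.6 kcal/mol. With 164 pairs of 66 reactions of this class counted, a barrier's move has a median size of 2.1 kcal/mol, a gap's move one of 0.2 kcal/mol, and eight of ten gaps move by no more than 0.4 kcal/mol; of the 102 pairs whose gap is called at B3LYP-D3(BJ)/def2-SVP, the order at B3LYP-D3(BJ)/def2-TZVP is the same in 89, the reverse in none and too close to call in 13; the count takes in this pair too. Where a further pair of the class comes in, the gap at B3LYP-D3(BJ)/def2-SVP carries over to B3LYP-D3(BJ)/def2-TZVP as it is, within 0.4 kcal/mol in eight cases of ten; a single barrier is another matter: its median move, 2.1 kcal/mol, is at least twice the gap's, 0.2 kcal/mol; none of these numbers says how accurate either level is. This pair's own move of the gap, 0.6 kcal/mol, lies beyond the 0.4 kcal/mol that covers eight cases of ten; and the order that is called at B3LYP-D3(BJ)/def2-SVP cannot be called at B3LYP-D3(BJ)/def2-TZVP.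

How often such an estimate holds was counted on some computed cases of the class; for further cases it may hold less often.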